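How high is the barrier for swinging these two rings past each other? Let us begin with the drawing and walk toward the answer. Here is the molecule: `CCOC(=O)c1[nH][c:7]([Br:9])[c:10](-[c:2]2[c:1]3[cH:3]cccc3[nH][cH:6]2)[c:5]1[Br:4]`. Read it from the left: an ethyl group on oxygen leads to an ester carbonyl, and that ester sits on a five-membered ring holding one nitrogen with its hydrogen, a pyrrole. The ring carbon carrying the ester lies between that nitrogen and C5. On the far side of the pyrrole, C10 is bonded to C2 of an indole, a five-membered ring fused to a six-membered benzene ring. C2 sits between C6 and C1, and C6 lies next to the indole nitrogen. H3 sits on the benzene carbon beside C1. No bond forms or breaks here, and the start and end are drawn alike. All the action lies in one single bond. What happens here is the passage of two linked aromatic rings through one plane. Four neighbouring atoms flank that bond, two on each ring. Around C10-C2, C7 bears a bromine, C5 bears a bromine, C1 belongs to a fused ring and C6 bears a hydrogen. The source of both geometries and energies is a neural network potential, OrbMol v2.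

The drawing leaves several things open. Which atoms meet when the rings line up? How far does C10-C2 turn on the way? Does that bond stretch, and does the angle at C10 give? How tight do the contacts between the bromines and the hydrogens become? Where do the start and end lie against each other in energy?

Take the meeting first. At the transition state C7 faces C6 and C5 faces C1. The passage with C7 facing C1 was not computed. Now follow the shape through the three points. The twist about C10-C2 passes from about 60° in the form it leaves to 0° at the saddle and to about 60° in the form it reaches. The torsion C7-C10-C2-C1 is 180° in the transition state. In the form it leaves C10-C2 is 1.46 Å, at the saddle point 1.49 Å, in the form it reaches 1.46 Å. The angle C7-C10-C2 goes from 127° in the form it leaves to 125° at the transition state and to 127° in the form it reaches. Look next at the outer atoms. At the saddle point, where C7 meets C6, Br9···H6 is down to 2.45 Å. At the transition state, where C5 meets C1, Br4···H3 is down to 2.42 Å. The potential was built to copy ωB97M-V with def2-TZVPD. That leaves the energy profile. The zero is the starting form, with gas-phase electronic energy. End minus start comes to 0.0 kcal/mol, and the two count as level. The answer to the opening question is a 13.2 kcal/mol barrier. The path started from one initial conformer.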